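`C[CH:4]([C:8]#N)[C-:2]=[NH2+:6]`

Let me start with the ring. Three atoms carry the change: C2, C4 and C8. At the saddle point these reacting atoms form a ring of three atoms. That is the frame for everything I do next.

Now the structures. The reactant is `C[CH:4]([C:8]#N)[C-:2]=[NH2+:6]`. C4 bears a methyl group, a hydrogen and the cyano group through C8. C4 is also joined to C2, and C2 is drawn with a negative charge and a double bond to N6, which bears the positive charge. The product is `C/[CH:4]=[C:2](/[C:8]#N)[NH2:6]`. There the cyano carbon C8 sits on C2. I commit to that: the cyano group moves from one carbon to its neighbour.

Which bonds must change for this? C4-C8 breaks. C2-C8 forms. C2-C4 rises to a double bond. C2-N6 drops to a single bond, and the formal charges on C2 and N6 are gone in the product. Four bonds, one step. The whole of it is `C[CH:4]([C:8]#N)[C-:2]=[NH2+:6]>>C/[CH:4]=[C:2](/[C:8]#N)[NH2:6]`.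

Now I need energies, and a convention for them. In what follows, barriers are counted from the minimum at the reactant end of the path; unless something else is named they are given in electronic energy, in the gas phase, at B3LYP-D3(BJ)/def2-SVP. The geometries of the saddle point and of the minima on both sides come from B3LYP-D3(BJ)/def2-SVP. Every other level is a single point on those geometries.

My questions are these. How high is the barrier at the geometry's own level? What does each other level give for the same saddle point? How large is each shift? What does the dispersion term do?

The geometry's own level comes up front. The calculation gives a barrier of 31.9 kcal/mol in electronic energy above the minimum at the reactant end of the path at B3LYP-D3(BJ)/def2-SVP in the gas phase. With the dispersion term left out, the calculation gives a barrier of 31.7 kcal/mol in electronic energy above the minimum at the reactant end of the path at B3LYP/def2-SVP//B3LYP-D3(BJ)/def2-SVP in the gas phase. The next functional and basis set yield a barrier of 35.8 kcal/mol in electronic energy above the minimum at the reactant end of the path at M06-2X/def2-TZVP//B3LYP-D3(BJ)/def2-SVP in the gas phase. The remaining level yields a barrier of 37.8 kcal/mol in electronic energy above the minimum at the reactant end of the path at ωB97M-V/def2-TZVP//B3LYP-D3(BJ)/def2-SVP in the gas phase.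

Now the reaction energies, in the same order of levels. The calculation gives a reaction energy of -32.3 kcal/mol in electronic energy between the minima at the two ends of the path at B3LYP-D3(BJ)/def2-SVP in the gas phase. With the dispersion term left out it gives a reaction energy of -32.6 kcal/mol in electronic energy between the minima at the two ends of the path at B3LYP/def2-SVP//B3LYP-D3(BJ)/def2-SVP in the gas phase. Then comes a reaction energy of -29.9 kcal/mol in electronic energy between the minima at the two ends of the path at M06-2X/def2-TZVP//B3LYP-D3(BJ)/def2-SVP in the gas phase. The remaining level gives a reaction energy of -28.2 kcal/mol in electronic energy between the minima at the two ends of the path at ωB97M-V/def2-TZVP//B3LYP-D3(BJ)/def2-SVP in the gas phase.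

Now the shifts against the geometry's own level. As for dispersion, at B3LYP-D3(BJ)/def2-SVP, in electronic energy, the D3(BJ) dispersion term moves the barrier, counted from the minimum at the reactant end of the path, by 0.2 kcal/mol, which counts as about the same. As the calculation has it, going from B3LYP-D3(BJ)/def2-SVP to M06-2X/def2-TZVP//B3LYP-D3(BJ)/def2-SVP, in electronic energy in the gas phase, raises the barrier, counted from the minimum at the reactant end of the path, by 3.8 kcal/mol. Likewise, going from B3LYP-D3(BJ)/def2-SVP to ωB97M-V/def2-TZVP//B3LYP-D3(BJ)/def2-SVP, in electronic energy in the gas phase, raises the barrier, counted from the minimum at the reactant end of the path, by 5.9 kcal/mol.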